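Two new bonds have to be made in `C[C:4](=[CH2:2])[C:3](F)=[CH2:5].FC(F)(F)c1cccc([CH:9]=[O:7])c1>>C[C:4]1=[C:3](F)[CH2:5][O:7][C@@H:9](c2cccc(C(F)(F)F)c2)[CH2:2]1`: C2-C9 and C5-O7. Look at the partners as drawn. The diene carries a methyl group on C4 and a fluorine on C3, and its methylene ends, C2 and C5, are where the new bonds land. The aldehyde supplies C9, which bears the aryl ring with its trifluoromethyl group, and O7. Nothing is snapped outright; the double bonds get reshuffled. C9-O7 drops to a single bond. C2-C4 drops to a single bond, C3-C5 drops to a single bond, and C4-C3 rises to a double bond. The product holds a ring of six atoms: C2, C4, C3, C5, O7 and C9. The step drawn here, read from left to right, is a hetero-Diels-Alder reaction of a diene with a heterodienophile. The saddle point in the calculation has the endo shape, with the reacting atoms in a ring of six.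

For anyone planning this reaction, the questions are plain. How high is the barrier? Counted from where? And how far does that figure move when the same structures are priced by another method?

For the energies that come next, unless something else is named, barriers are counted from the separated molecules and given in electronic energy, in the gas phase, at ωB97M-V/def2-TZVP//B3LYP-D3(BJ)/def2-SVP. The calculation puts the climb to the saddle point at a 25.4 kcal/mol barrier in electronic energy above the separated molecules at ωB97M-V/def2-TZVP//B3LYP-D3(BJ)/def2-SVP in the gas phase. Two molecules have to meet before they react. Once they have met, the same saddle point stands at a 29.7 kcal/mol barrier in electronic energy above the complex of the two partners at ωB97M-V/def2-TZVP//B3LYP-D3(BJ)/def2-SVP in the gas phase. Counted from the complex of the two partners the barrier in electronic energy at B3LYP-D3(BJ)/def2-SVP in the gas phase is 6.2 kcal/mol higher than counted from the separated molecules. One caution: in a basis of this size each partner borrows the other's basis functions once the two are close, which lowers the complex and the transition state by a few kcal/mol against the separated molecules (basis-set superposition).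

Now keep the structures and change only the method that prices them. Side by side, the barrier in electronic energy above the separated molecules in the gas phase, always with the saddle point and the minima on both sides as optimised at B3LYP-D3(BJ)/def2-SVP, comes to 19.8 kcal/mol at B3LYP-D3(BJ)/def2-SVP, 17.5 kcal/mol at PBE0-D3(BJ)/def2-SVP, 24.6 kcal/mol at ωB97X-D/6-311+G(d,p) and 25.4 kcal/mol at ωB97M-V/def2-TZVP. Taking the method behind the geometries as the reference, in electronic energy in the gas phase, the change from B3LYP-D3(BJ)/def2-SVP to PBE0-D3(BJ)/def2-SVP//B3LYP-D3(BJ)/def2-SVP lowers the barrier, counted from the separated molecules, by 2.3 kcal/mol. Measured against that same reference, in electronic energy in the gas phase, the change from B3LYP-D3(BJ)/def2-SVP to ωB97X-D/6-311+G(d,p)//B3LYP-D3(BJ)/def2-SVP raises the barrier, counted from the separated molecules, by 4.8 kcal/mol.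

Where does the step lead once the ring is closed? The step shows a reaction energy of -16.4 kcal/mol in electronic energy between the minima at the two ends of the path at B3LYP-D3(BJ)/def2-SVP in the gas phase. The path shows a reaction energy of -19.3 kcal/mol in electronic energy between the minima at the two ends of the path at ωB97M-V/def2-TZVP//B3LYP-D3(BJ)/def2-SVP in the gas phase.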